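A: The reaction as drawn is `CC(C)[C@H:6]([C:10](=[O:3])[O-:1])[N+:2](=[O:7])[O-:8]>>CC(C)/[CH:6]=[N+:2](\[O-:7])[O-:8].[C:10](=[O:3])=[O:1]`. C6 is the centre to read. It carries a hydrogen, an isopropyl group, the carboxylate carbon C10 and the nitro nitrogen N2.

B: Name what sits on those two neighbours.

A: C10 holds O3 by a double bond and O1 by a single bond, and the negative charge is drawn on O1. N2 bears the formal positive charge, with O7 by a double bond and O8 by a single bond, and O8 bears a negative charge.

B: Now the right-hand side.

A: Two species stand there. One is `[O:3]=[C:10]=[O:1]`, in which C10 holds O1 and O3, each by a double bond. The other is `CC(C)[CH:6]=[N+:2]([O-:7])[O-:8]`, in which C6 keeps its hydrogen and its isopropyl group, and N2 holds O7 and O8, each drawn with a negative charge. As drawn, the species with C10 carries no net charge, and the net negative charge stands on the species with C6.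

A: As drawn, from left to right, this step is a loss of carbon dioxide from a nitroacetate anion.

B: Then the drawn bond changes.

A: C10-C6 breaks. O1-C10 rises to a double bond, C6-N2 rises to a double bond, and N2-O7 drops to a single bond.

A: Along the path the bonds change in one stage. Unless the sentence names something else, read every energy as electronic energy at B3LYP-D3(BJ)/ma-def2-SVP (with p functions on hydrogen) in a conductor-like polarizable continuum model of water and every barrier as measured from the minimum at the reactant end of the path; the geometries were optimised in that medium too. Bond orders are Wiberg bond orders in the IAO basis.

B: Where do C10 and C6 stand near the start of the stretch in which the bonds change?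

A: Once 6% of the stretch of the path in which the bonds change lies behind, the electronic energy at B3LYP-D3(BJ)/ma-def2-SVP (with p functions on hydrogen) in a conductor-like polarizable continuum model of water has come to 3.3 kcal/mol above the minimum at the reactant end of the path; C10-C6 measures 1.69 Å (bond order 0.79).

B: Where on the way does the breaking of C10-C6 reach the transition state?

A: The transition state is reached at 69% of the stretch of the path in which the bonds change.

B: How far has the change around C10 and C6 come there?

A: Judged by how far the bond change has come at the transition state, 76% (under 40% early, over 60% late), the transition state is late; the per cent of the stretch says where it lies on the way, which is another measure.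

B: How high is the barrier to breaking C10-C6?

A: For C10-C6 the calculation gives a 15.7 kcal/mol barrier above the minimum at the reactant end of the path, in electronic energy at B3LYP-D3(BJ)/ma-def2-SVP (with p functions on hydrogen) in a conductor-like polarizable continuum model of water. A second figure for C10-C6 is an 18.9 kcal/mol barrier above the minimum at the reactant end of the path, in electronic energy at ωB97M-V/def2-TZVP//B3LYP-D3(BJ)/ma-def2-SVP (with p functions on hydrogen) in a conductor-like polarizable continuum model of water.

B: What do C10 and C6 show at that point?

A: Once 69% of the stretch of the path in which the bonds change lies behind, the electronic energy at B3LYP-D3(BJ)/ma-def2-SVP (with p functions on hydrogen) in a conductor-like polarizable continuum model of water has come to 15.7 kcal/mol above the minimum at the reactant end of the path; C10-C6 measures 2.31 Å (bond order 0.21). From the point at 69% of that stretch the energy has 4.3 kcal/mol yet to fall to the minimum at the product end of the path. The step comes with an 11.4 kcal/mol reaction energy between the minima at the two ends of the path, in electronic energy at B3LYP-D3(BJ)/ma-def2-SVP (with p functions on hydrogen) in a conductor-like polarizable continuum model of water.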